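`C[C:9](C)=[NH:1].C#[C:4][NH:8]C`

I start with the ring in which the bonds change. At the saddle point the reacting atoms N1, C9, N8 and C4 form a ring of four atoms. Let me see where they come from.

One reactant is `C[C:9](C)=[NH:1]`. C9 carries two methyl groups and a double bond to N1. The other reactant is `C#[C:4][NH:8]C`. Here N8 carries a methyl group and sits on C4, the inner carbon of the ethynyl group. The product is `C#[C:4][NH:1][C:9](C)(C)[NH:8]C`.

Now I go round the ring, bond by bond. N8-C9 forms. C4-N1 forms. N8-C4 breaks. C9-N1 drops to a single bond. In the product C9 holds both nitrogen atoms and both methyl groups. The ethynyl group has changed hands, away from N8 and onto N1. Each nitrogen keeps its hydrogen. That is the whole step as the drawings give it.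

The saddle point and the minima on both sides were optimised at B3LYP-D3(BJ)/def2-SVP. Every other level is a single point on those geometries.

What is open? How high is the barrier at the level of the geometries? What does each of the other levels give for this same step? How far does each stand from the geometry's own level, and in which direction?

I need a convention before any energy: energies are given in electronic energy at B3LYP-D3(BJ)/def2-SVP in the gas phase, unless something else is named, and a barrier is counted from the separated molecules.

At the home level the computed result is a barrier in electronic energy above the separated molecules at B3LYP-D3(BJ)/def2-SVP in the gas phase that comes to 43.9 kcal/mol. I commit to that as my reference and move on.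

Next I keep the basis set and take the same functional in its plain form. There the calculation finds a barrier in electronic energy above the separated molecules at B3LYP/def2-SVP//B3LYP-D3(BJ)/def2-SVP in the gas phase that comes to 51.0 kcal/mol.

Then come the two levels with the other basis set. One of them yields a barrier in electronic energy above the separated molecules at M06-2X/def2-TZVP//B3LYP-D3(BJ)/def2-SVP in the gas phase that comes to 52.1 kcal/mol. From the remaining level I get a barrier in electronic energy above the separated molecules at ωB97M-V/def2-TZVP//B3LYP-D3(BJ)/def2-SVP in the gas phase that comes to 49.6 kcal/mol.

Now the shifts against the geometry's own level, in the same order of levels. Going from B3LYP-D3(BJ)/def2-SVP to B3LYP/def2-SVP//B3LYP-D3(BJ)/def2-SVP, in electronic energy in the gas phase, raises the barrier, counted from the separated molecules, by 7.1 kcal/mol. Going from B3LYP-D3(BJ)/def2-SVP to M06-2X/def2-TZVP//B3LYP-D3(BJ)/def2-SVP, in electronic energy in the gas phase, raises the barrier, counted from the separated molecules, by 8.2 kcal/mol. Going from B3LYP-D3(BJ)/def2-SVP to ωB97M-V/def2-TZVP//B3LYP-D3(BJ)/def2-SVP, in electronic energy in the gas phase, raises the barrier, counted from the separated molecules, by 5.6 kcal/mol.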